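On the board we have `[CH2:5]=[CH:1][CH:3]=[CH2:8].Fc1cccc(C[CH:4]=[O:2])c1>>Fc1cccc(C[C@H:4]2[CH2:5][CH:1]=[CH:3][CH2:8][O:2]2)c1`, and the bonds to make are C5-C4 and C8-O2. Nothing in the drawing has to come apart altogether. C4-O2 drops to a single bond, C5-C1 drops to a single bond, C3-C8 drops to a single bond, and C1-C3 rises to a double bond. The new ring, as drawn in the product, holds C4, C5, C1, C3, C8 and O2, six atoms in all. At the transition state the reacting atoms likewise form a ring of six atoms. Every member draws the same connections: the two ends of the diene, C5 and C8, reach the two ends of the carbonyl group, C4 and O2, with C5 going to C4 and C8 going to O2.

Let us keep the partners apart. The aldehyde `[O:2]=[CH:4]Cc1cccc(F)c1` stays the same through all six members, with its carbonyl carbon C4 carrying a methylene that leads to the fluorinated benzene ring. The diene is where things vary. Its end C5 is a plain methylene in every member, and C1 and C3 in the middle bear hydrogen throughout. At the other end sits C8, and the group on C8 is what changes. So the change stands directly on a reacting atom, on the very carbon that has to take up O2.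

How do we sort the members as drawn? In the hydrogen member, `[CH2:5]=[CH:1][CH:3]=[CH2:8]`, C8 is a methylene end like C5. Three members put a halogen atom straight on C8: the fluoro diene `[CH2:5]=[CH:1]/[CH:3]=[CH:8]/F`, the chloro diene `[CH2:5]=[CH:1]/[CH:3]=[CH:8]/Cl` and the bromo diene `[CH2:5]=[CH:1]/[CH:3]=[CH:8]/Br`. Two members put a carbon on C8: the methyl diene `[CH2:5]=[CH:1]/[CH:3]=[CH:8]/C` and the trifluoromethyl diene `[CH2:5]=[CH:1]/[CH:3]=[CH:8]/C(F)(F)F`. In each of those five, the product carries the group and O2 on one carbon, C8.

What we want to know is plain enough. How high is the climb for each member, and what else changes from one member to the next along with it?

One note before the first energy goes on the board: the setting, unless another is named: electronic energy, ωB97M-V/def2-TZVP//B3LYP-D3(BJ)/def2-SVP, the gas phase, with a barrier measured from the separated molecules. We start with two of the dienes. The barrier in electronic energy above the separated molecules at ωB97M-V/def2-TZVP//B3LYP-D3(BJ)/def2-SVP in the gas phase for the bromo member, 22.8 kcal/mol, is lower than that for the trifluoromethyl member, 25.2 kcal/mol. Beside these two we write a barrier of 24.2 kcal/mol in electronic energy above the separated molecules at ωB97M-V/def2-TZVP//B3LYP-D3(BJ)/def2-SVP in the gas phase for the hydrogen member. A further entry is a barrier of 22.5 kcal/mol in electronic energy above the separated molecules at ωB97M-V/def2-TZVP//B3LYP-D3(BJ)/def2-SVP in the gas phase for the chloro member. The lowest barriers in electronic energy above the separated molecules at ωB97M-V/def2-TZVP//B3LYP-D3(BJ)/def2-SVP in the gas phase in the series are about the same: 20.4 kcal/mol for the methyl member and 20.5 kcal/mol for the fluoro member. We also note a range of 4.8 kcal/mol between the lowest and the highest value of the barrier in electronic energy above the separated molecules at ωB97M-V/def2-TZVP//B3LYP-D3(BJ)/def2-SVP in the gas phase in the series. Next to it goes a range of 4.5 kcal/mol between the lowest and the highest value of the barrier in electronic energy above the separated molecules at B3LYP-D3(BJ)/def2-SVP in the gas phase in the series.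

Which quantity do we hold up against these barriers? We take one at a time, and we start with the two sides of the reaction. In rising order of the reaction energy in electronic energy between the separate, relaxed molecules of the two sides at ωB97M-V/def2-TZVP//B3LYP-D3(BJ)/def2-SVP in the gas phase: the fluoro member, -35.5 kcal/mol; the bromo member, -31.9 kcal/mol, and the chloro member, -31.4 kcal/mol, about the same; the methyl member, -30.0 kcal/mol; the trifluoromethyl member, -28.9 kcal/mol, and the hydrogen member, -28.5 kcal/mol, about the same. Does the reaction energy go along with the barrier here? Among the six members, in ten of the twelve pairs that differ in both, the lower barrier in electronic energy above the separated molecules at ωB97M-V/def2-TZVP//B3LYP-D3(BJ)/def2-SVP in the gas phase goes with the lower reaction energy between the separate, relaxed molecules of the two sides, in the other two with the higher.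

Now we look at the transition state itself, starting with the two distances. For the bond at the methylene end of the diene, the optimised structures have C5-C4 measuring 2.01 Å at the transition state of the trifluoromethyl member, C5-C4 measuring 1.93 Å at the transition state of the bromo member and C5-C4 measuring 2.03 Å at the transition state of the hydrogen member. The other three members have C5-C4 measuring 1.97 Å at the transition state of the methyl member, C5-C4 measuring 1.93 Å at the transition state of the chloro member and C5-C4 measuring 2.05 Å at the transition state of the fluoro member. Does the C5-C4 distance go along with the barrier? Among the six members, in six of the eleven pairs that differ in both, the lower barrier in electronic energy above the separated molecules at ωB97M-V/def2-TZVP//B3LYP-D3(BJ)/def2-SVP in the gas phase goes with the shorter C5-C4 distance at the transition state, in the other five with the longer: the two do not go one way together; in one further pair the barrier differs though that distance does not. We turn to the bond at C8, the carbon that bears the group. In rising order of the length of C8-O2 at the transition state: the fluoro member, 2.03 Å, and the trifluoromethyl member, 2.04 Å, and the hydrogen member, 2.06 Å, about the same; the methyl member, 2.14 Å, and the bromo member, 2.15 Å, and the chloro member, 2.15 Å, about the same. Does the C8-O2 distance go along with the barrier? Among the six members, in six of the eight pairs that differ in both, the lower barrier in electronic energy above the separated molecules at ωB97M-V/def2-TZVP//B3LYP-D3(BJ)/def2-SVP in the gas phase goes with the longer C8-O2 distance at the transition state, in the other two with the shorter; in four further pairs the barrier differs though that distance does not.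

Now we leave the distances. One note belongs on the board here: bond orders are Wiberg bond orders in the IAO basis, at B3LYP-D3(BJ)/def2-SVP. With that in place, how far has each new bond come? Take the methyl and chloro dienes: at the transition state of the methyl member, C5-C4 is further along than C8-O2, and at the transition state of the chloro member, C5-C4 is further along than C8-O2. The bromo diene comes next: at the transition state of the bromo member, C8-O2 is less advanced than C5-C4.

How evenly do the two new bonds change in each member? The calculation has a synchronicity of 0.82 at the transition state of the trifluoromethyl member, a synchronicity of 0.65 at the transition state of the bromo member and a synchronicity of 0.83 at the transition state of the hydrogen member. For the remaining three we write a synchronicity of 0.75 at the transition state of the methyl member, a synchronicity of 0.65 at the transition state of the chloro member and a synchronicity of 0.79 at the transition state of the fluoro member.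

Where does each saddle point stand on the path? The transition state of the chloro member is early, the transition state of the fluoro member is early and the transition state of the bromo member is early. The transition state of the hydrogen member is central, the transition state of the methyl member is central and the transition state of the trifluoromethyl member is central.

And how much of the change in bonding is in place at these saddle points? The two forming bonds have made 43% of their change in bond order on average at the transition state of the trifluoromethyl member, the two forming bonds have made 42% of their change in bond order on average at the transition state of the hydrogen member and the two forming bonds have made 41% of their change in bond order on average at the transition state of the methyl member. The two forming bonds have made 39% of their change in bond order on average at the transition state of the chloro member, the two forming bonds have made 39% of their change in bond order on average at the transition state of the fluoro member and the two forming bonds have made 39% of their change in bond order on average at the transition state of the bromo member.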